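The two reactants are `C=[C:2](C)[CH2:4][OH:8]` and `NC[CH:9]=[O:7]`. In the alcohol, C2 is an alkene carbon that carries a methyl group, a terminal methylene group and the hydroxymethyl carbon C4; C4 bears the hydroxyl group made of O8 and H8. In the aldehyde, the carbonyl carbon C9 is double-bonded to O7 and carries an aminomethyl group. The products are `[O:8]=[CH2:4]` and `C=[C:2](C)[CH:9](CN)[OH:7]`. Comparing the two sides, C2-C9 forms and H8-O7 forms, while C4-C2 breaks and O8-H8 breaks. C4-O8 rises to a double bond and C9-O7 drops to a single bond. The six reacting atoms C2, C4, O8, H8, O7 and C9 make up the ring of the transition state, and the terminal methylene carbon of the alkene is not among them.

The forecaster reasoned that C2 would have to carry two partial carbon-carbon bonds at once, like a vinyl anion handed from one carbonyl carbon to the other. It reasoned that such a group should migrate poorly, so the barrier was expected to be intrinsic and costly. The forecaster argued that an alcohol and an aldehyde on each side should leave both carbon-carbon distances stretched to a similar degree. The forecaster thought that the release of formaldehyde would put cleavage at C2 somewhat further along than bond formation there, and it guessed the breaking bond to be the longer of the two.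

The saddle point and the energies are the RGD1 data set's: electronic energies at B3LYP-D3/TZVP in the gas phase, each side as the set optimised it, each molecule on its own. The set assigned the saddle point to this reaction with a trained classifier and reports no path followed from it at a DFT level. Bond orders (Wiberg, IAO basis) and IAO charges are ours, at B3LYP-D3(BJ)/def2-SVP on the set's geometries. The optimised saddle point has lengths of 1.90 Å for C2-C9 and 1.13 Å for H8-O7 and 1.80 Å for C4-C2 and 1.28 Å for O8-H8 at the transition state. For the new carbon-carbon bond, the forecast of 2.05 Å for C2-C9 came out 0.15 Å too long, which counts as a hit. The forecast of 2.15 Å for C4-C2 came out 0.35 Å too long. The bond orders tell how much of each carbon-carbon bond is present: the calculation finds C2-C9 with a bond order of 0.55 and C4-C2 with a bond order of 0.63. As to the two bonds at C2, the forecast that C4-C2 would be further along than C2-C9 at the transition state does not hold: at the transition state, C4-C2 is less advanced than C2-C9; by the shares of their change, 56% for C2-C9 and 37% for C4-C2. The hydrogen sits between the two oxygen atoms: H8-O7 stands at 59% of its change in bond order, and O8-H8 stands at 58% of its change in bond order. Over the whole ring, on average the four forming and breaking bonds stand at 53% of their change in bond order, and the saddle point is central. The two carbon-oxygen bonds are characterised by C4-O8 with a bond order of 1.29 at the transition state and C9-O7 with a bond order of 1.25. With the geometry in hand, the energy question comes next, and the computed answer is a barrier above the separate reactants that comes to 50.6 kcal/mol. On this height, the blind forecast of 68.0 kcal/mol for the barrier came out 17.4 kcal/mol too high. The two sides are separated by a reaction energy of 3.6 kcal/mol. The back reaction faces a reverse barrier of 47.0 kcal/mol above the separate products.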